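I start at the reactant end. Two separate molecules, every bond still as drawn. The first is `CC(C)[C:3]#[N+:8][O-:5]`. The second is `FC(F)(F)[C:4]#[CH:2]`. The structure I am heading for is `CC(C)[c:3]1[n:8][o:5][cH:2][c:4]1C(F)(F)F`. The step drawn here, read from left to right, is a 1,3-dipolar cycloaddition of a nitrile oxide to an alkyne.

I read the left side atom by atom. C3 carries the isopropyl group and stands in a triple bond to N8. N8 bears the formal plus charge. O5 is bonded to N8 and bears the formal minus charge. So the chain C3, N8, O5 has a carbon at one end and an oxygen at the other. Now the alkyne. C4 carries the trifluoromethyl group. C2 carries the one hydrogen. C4-C2 is a triple bond.

Now the right side. I find a ring of five atoms: C3, N8, O5, C2, C4. I count again: three atoms from the nitrile oxide, two from the alkyne. Walking round the ring, I see C3 joined to C4 and O5 joined to C2. Neither link exists on the left. So two bonds form: C3-C4 and O5-C2. The isopropyl group stays on C3, the trifluoromethyl group stays on C4, and the hydrogen stays on C2. C3-N8 and C4-C2 are triple bonds on the left and ring bonds on the right.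

That settles the drawing. What it cannot give me is the energy, so I fix my terms. The level is B3LYP-D3(BJ)/def2-SVP in the gas phase, the energies are given in electronic energy and a barrier is counted from the complex of the two partners, unless something else is named. The bond orders are of Wiberg's kind, in the IAO basis.

I follow the path now. Where does the transition state lie? 28% of the stretch of the path in which the bonds change lies before the transition state. I look there at C3-C4 and O5-C2. At 28% of the stretch of the path in which the bonds change, the electronic energy at B3LYP-D3(BJ)/def2-SVP in the gas phase is 12.6 kcal/mol above the complex of the two partners, with C3-C4 at 2.29 Å (bond order 0.24), O5-C2 at 2.22 Å (0.24).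

How high is the barrier? The calculation gives a barrier that comes to 12.6 kcal/mol in electronic energy above the complex of the two partners at B3LYP-D3(BJ)/def2-SVP in the gas phase. Beside that stands a barrier that comes to 15.1 kcal/mol in electronic energy above the complex of the two partners at ωB97M-V/def2-TZVP//B3LYP-D3(BJ)/def2-SVP in the gas phase.

How far have the two forming bonds come at the transition state? At the transition state the two forming bonds stand, on average, at 19% of their change in bond order; under 40% counts as early and over 60% as late, so it is early; the per cent of the stretch measures something else, the place on the way. The path runs in one stage.

I commit to that and move on. Next I go back to C3-C4 and O5-C2, further down the path. At 99% of the stretch of the path in which the bonds change, the electronic energy at B3LYP-D3(BJ)/def2-SVP in the gas phase is 65.2 kcal/mol below the complex of the two partners, with C3-C4 at 1.53 Å (bond order 1.14), O5-C2 at 1.40 Å (1.12). At 99% of that stretch the path is not yet at its end: the energy there lies 14.9 kcal/mol above the minimum at the product end of the path. The step has a reaction energy of -80.1 kcal/mol in electronic energy between the minima at the two ends of the path at B3LYP-D3(BJ)/def2-SVP in the gas phase.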